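The bonds to be made and broken are read from the drawn reaction `C1C[C:4](=[CH2:3])[C:6]1=[CH2:5].CC[C:8](C)=[S:9]>>CC[C@@:8]1(C)[CH2:5][C:6]2=[C:4](CC2)[CH2:3][S:9]1`. C5-C8 and C3-S9 form. C8-S9 drops to a single bond. C4-C3 drops to a single bond, C5-C6 drops to a single bond, and C6-C4 rises to a double bond. No atom is lost on the way from the two molecules to the one product.

The diene is `C1C[C:4](=[CH2:3])[C:6]1=[CH2:5]`. Its four-membered ring holds C4 and C6 side by side with two methylene groups, and each of these two ring carbons carries an exocyclic methylene end: C3 on C4, C5 on C6. C3 and C5 are thus the termini of the diene, and C4 and C6 are its two inner carbons. The dienophile is `CC[C:8](C)=[S:9]`, in which C8 carries an ethyl group and a methyl group and is doubly bonded to S9. The diene brings four atoms to the new ring and the dienophile brings two.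

The product is `CC[C@@:8]1(C)[CH2:5][C:6]2=[C:4](CC2)[CH2:3][S:9]1`. Its six-membered ring runs through S9, C3, C4, C6, C5 and C8, and so holds one sulfur atom and five carbon atoms. C3 is now a methylene group between C4 and S9, and C5 is a methylene group between C6 and C8. The C6-C4 double bond belongs to the new ring and to the four-membered ring alike. C8, now a stereocentre, holds the ethyl group, the methyl group, S9 and C5.

The same bonds change on both routes, and the same product stands at the end of both. The fork lies in a name: with the ethyl group on C8 as the reference group, one path is exo and the other endo. At what distances do C5-C8 and C3-S9 stand on the exo path, and at what distances on the endo path? How high is each barrier? Does one of the two paths have the lower barrier, or do the two lie too close to tell apart?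

On the exo path the reacting atoms C3, C4, C6, C5, C8 and S9 form a ring of six atoms at the transition state, and the endo path has its ring of six atoms from the same atoms. For the progress of the bonds, the bond orders are of Wiberg's kind, in the IAO basis, at B3LYP-D3(BJ)/def2-SVP. Where on the route do the two saddle points stand? In the calculation, the transition state is early in both paths.

The height of these saddle points comes next. Energies are given in electronic energy at ωB97M-V/def2-TZVP//B3LYP-D3(BJ)/def2-SVP in the gas phase and a barrier is counted from the separated molecules, unless something else is named. Each path has its barrier, and the barrier in electronic energy above the separated molecules at ωB97M-V/def2-TZVP//B3LYP-D3(BJ)/def2-SVP in the gas phase on the endo path, 13.1 kcal/mol, and that on the exo path, 13.2 kcal/mol, are about the same. Taken as a gap between the two paths, the barrier in electronic energy above the separated molecules at ωB97M-V/def2-TZVP//B3LYP-D3(BJ)/def2-SVP in the gas phase of the exo path and that of the endo path lie 0.1 kcal/mol apart, which counts as about the same. For the choice between the two names, the endo path and the exo path lie too close to name a winner.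

What of the transition states themselves: do the new bonds stand at different distances on the two paths, or have they gone through different shares of their change in bond order? Set side by side, the two paths are about the same in the C5-C8 distance, the C3-S9 distance, the share of its change in bond order that C5-C8 has made and the share of its change in bond order that C3-S9 has made, all at the transition state.

The far end of each route remains to be compared. From the separated reactants to the drawn product, the reaction energy in electronic energy between the separate, relaxed molecules of the two sides at ωB97M-V/def2-TZVP//B3LYP-D3(BJ)/def2-SVP in the gas phase on the endo path, -40.1 kcal/mol, and that on the exo path, -40.1 kcal/mol, are about the same. The same two saddle points have a second pair of barriers, and the barrier in electronic energy above the separated molecules at B3LYP-D3(BJ)/def2-SVP in the gas phase on the endo path, 6.2 kcal/mol, and that on the exo path, 6.3 kcal/mol, are about the same.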